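The bonds that have to be made and broken carry their atom labels in the reaction as drawn: `C/[CH:2]=[CH:7]\O.N[CH:4]=O>>C[CH2:2][CH:7](O)[C:4](N)=O`. This step is classed by the bonds that change in it: a carbon-carbon bond forms, a carbon-hydrogen bond forms, a carbon-hydrogen bond breaks and a carbon-carbon double bond becomes a single bond; the other members are steps that start from two molecules, taken from a public data set and computed anew, that share this pattern. The sorting looks at the changing bonds and at which of them share an atom, at nothing beyond in the molecules; the members hold up to 10 non-hydrogen atoms. One molecule, `C/[CH:2]=[CH:7]\O`, is an enol of three carbons. Its double bond joins C2 and C7. C2 bears a methyl group and one hydrogen; C7 bears the hydroxyl group and one hydrogen, and the drawing places the methyl and hydroxyl groups on the same side of the double bond. The other molecule, `N[CH:4]=O`, is formamide. Its carbon C4 bears an amino group, a doubly bonded oxygen and the hydrogen H4. In the step C4-H4 breaks and C2-H4 forms, which gives H4 a new partner at the methyl-bearing end of the enol. C7-C4 forms as the new carbon-carbon bond, joining the formamide carbon to the hydroxyl-bearing end. C7-C2 drops to a single bond. At the saddle point C2, C7, C4 and H4 make up a ring of four atoms. The product, `C[CH2:2][CH:7](O)[C:4](N)=O`, is one molecule, an amide. New in it are the bond from C7 to C4, which places the amide carbon on the carbon that bears the hydroxyl group, and the bond from C2 to H4, which makes C2 a methylene carbon. One level throughout, B3LYP-D3(BJ)/def2-SVP, geometries and harmonic frequencies included; 298.15 K, ideal gases at 1 atm each; in this class two molecules meet at the saddle point; each barrier is taken from the separated molecules. A free energy of activation holds more than the electronic barrier: the changes in zero-point energy and thermal enthalpy, and the entropy change times minus the temperature. In free energy the barrier of this step reads 77.9 kcal/mol, in electronic energy 65.2 kcal/mol: they differ by the correction, +12.7 kcal/mol. Taken alone the entropy term amounts to +14.1 kcal/mol; joining two freely moving molecules into one unit at the saddle point trades translation and rotation for vibration. 72 steps of the class are counted: their median correction is +12.5 kcal/mol, and four of five run from +10.0 kcal/mol to +14.5 kcal/mol; this step's correction lies inside that range. With only the electronic barrier of a further step in hand: add 12.5 kcal/mol, keep 2.5 kcal/mol as margin; at least four of five counted steps lay inside. On this step the rule predicts 77.7 kcal/mol, the calculation finds 77.9 kcal/mol, 0.2 kcal/mol away, inside the margin.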